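The forecaster could see only the two drawn molecules, the product, and the list of bonds that change. It could see no energy, no geometry and no bond order from the calculation. The reaction as drawn is `C=CC[N+:2](=[CH2:6])[O-:5].CCO[C:4]#[CH:3]>>C=CC[N:2]1[CH2:6][CH:3]=[C:4](OCC)[O:5]1`. To fix the names, partner A is `C=CC[N+:2](=[CH2:6])[O-:5]`, which bears N2, O5 and C6, and partner B is `[CH:3]#[C:4]OCC`, which bears C3 and C4. Two new bonds are needed to close the ring of the product: C6-C3 forms and O5-C4 forms. The product ring as drawn has five members and carries the ethoxy group on C4 and the allyl group on N2.

The forecaster reasoned that the ethoxy group would polarise the triple bond, and that C3 would carry the large share of the highest occupied orbital. It reasoned that the lowest empty orbital of the other molecule would be largest on C6. The forecaster concluded that the pairing of atoms as drawn should suit this polarity. From there it expected the carbon-carbon contact at the saddle point to be the tighter one, and it expected the oxygen-carbon contact to be longer. On the barrier, the forecaster thought that bending a linear triple bond should cost something, but that the ethoxy group should ease the approach. As to the look of the saddle point, the forecaster argued that both new bonds would still stand beyond their product lengths. It judged that closing a five-membered ring here should release energy, and it guessed an early transition state.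

Now to the calculation, beginning with geometry. At the saddle point the reacting atoms form a ring of five atoms, and along the path the bonds change in one stage. The optimised structure has C6-C3 measuring 2.18 Å at the transition state. On that distance, the forecast of 2.20 Å for C6-C3 came out 0.02 Å too long, which counts as a hit. The same structure shows O5-C4 measuring 2.32 Å. The forecast of 2.42 Å for O5-C4 came out 0.10 Å too long, which counts as a hit. For scale, the finished ring has C6-C3 measuring 1.51 Å at the product end of the path and O5-C4 measuring 1.37 Å.

How far have the bonds come by then? A word on terms: by bond order is meant the Wiberg bond order in the IAO basis, by charge the IAO charge, at B3LYP-D3(BJ)/def2-SVP. By that count, C6-C3 has covered 33% of the way to its product bond order at the transition state, and O5-C4 has covered 22% of the way to its product bond order. The old multiple bonds are still there, with C3-C4 with a bond order of 2.40 and C6-N2 with a bond order of 1.42. In the calculation, on average the two forming bonds stand at 27% of their change in bond order. As regards the position of the saddle point, the blind forecast that the transition state would be early holds: the transition state is early.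

What remains is the height of the climb. One convention applies: unless something else is named, an energy here is an electronic energy at ωB97M-V/def2-TZVP on geometries from B3LYP-D3(BJ)/def2-SVP in the gas phase, and a barrier is counted from the separated molecules. Splitting the climb into its parts, the 11.6 kcal/mol of electronic energy to distort partner A, the 11.0 kcal/mol of electronic energy to distort partner B and the electronic interaction energy of -18.3 kcal/mol between them add up to the barrier of 4.3 kcal/mol in electronic energy above the separated molecules at B3LYP-D3(BJ)/def2-SVP in the gas phase. The answer depends on the method, and one other functional yields a 10.8 kcal/mol barrier in electronic energy above the separated molecules at M06-2X/def2-TZVP//B3LYP-D3(BJ)/def2-SVP in the gas phase. The ring closure itself comes with a reaction energy in electronic energy between the separate, relaxed molecules of the two sides at ωB97M-V/def2-TZVP//B3LYP-D3(BJ)/def2-SVP in the gas phase that comes to -60.8 kcal/mol. The reference method returns a 9.9 kcal/mol barrier in electronic energy above the separated molecules at ωB97M-V/def2-TZVP//B3LYP-D3(BJ)/def2-SVP in the gas phase. For this last item, the blind forecast of 14.0 kcal/mol for the barrier in electronic energy above the separated molecules at ωB97M-V/def2-TZVP//B3LYP-D3(BJ)/def2-SVP in the gas phase came out 4.1 kcal/mol too high.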